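The groups at the reacting atoms can be read off the labelled step `COC(=O)C[C:7]#[N+:4][S-:2].c1coc([CH:3]=[CH2:9])n1>>COC(=O)C[C:7]1=[N:4][S:2][C@H:3](c2ncco2)[CH2:9]1`.

As drawn, from left to right, this step is a 1,3-dipolar cycloaddition of a nitrile sulfide to an alkene.

The nitrile sulfide `COC(=O)C[C:7]#[N+:4][S-:2]` carries its reacting atoms at the end of a chain: C7 is joined to N4 by a triple bond, N4 bears a formal positive charge, and S2, singly bonded to N4, bears a formal negative charge. Beyond N4, C7 bears a methylene group, and that methylene group is bonded to the carbonyl carbon of a methyl ester. The alkene `[CH2:9]=[CH:3]c1ncco1` is a vinyl group on an oxazole ring. Its C3 bears one hydrogen and is bonded to the ring carbon that stands between the ring oxygen and the ring nitrogen, while C9 is a terminal methylene carbon with two hydrogens. The product `COC(=O)C[C:7]1=[N:4][S:2][C@H:3](c2ncco2)[CH2:9]1` is one molecule with no formal charges and a five-membered ring. The atoms of that ring run C7, N4, S2, C3, C9 and back to C7. Two bonds are new on the product side: C7-C9 forms, and S2-C3 forms. No bond is gone outright. C9-C3 drops to a single bond, and C7-N4 is drawn as a double bond in the ring. C3 is a stereocentre in the product, drawn with one defined configuration, and it bears S2, C9, one hydrogen and the oxazole ring. C9 is a ring methylene carbon, and C7 keeps the side chain with the ester.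

Each reaction energy is taken between the separate, relaxed molecules of the two sides; the comparison is of electronic energies in the gas phase; the two levels differ in how the energy is computed, not in the structures: the geometries are those of B3LYP-D3(BJ)/def2-SVP. This step's reaction energy is -35.7 kcal/mol at B3LYP/def2-SVP and -45.9 kcal/mol at B3LYP-D3(BJ)/def2-SVP, a shift of -10.2 kcal/mol. Within the class, over 792 counted steps, the median shift is -10.1 kcal/mol, with eight of ten between -11.9 kcal/mol and -8.1 kcal/mol; this step, one of those counted, lies inside that span. On a further step of the class, its reaction energy at B3LYP/def2-SVP less 10.1 kcal/mol stands for the one at B3LYP-D3(BJ)/def2-SVP, usually to within 2.0 kcal/mol, that span's farthest reach from its median; the margin tells how well the one level can stand in for the other in this class, not how accurate either is. Applied to this step, the rule turns -35.7 kcal/mol into -45.8 kcal/mol (less 10.1 kcal/mol); at B3LYP-D3(BJ)/def2-SVP the calculation gives -45.9 kcal/mol, 0.1 kcal/mol away, inside the margin.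

How often such an estimate holds was counted on some computed cases of the class; for further cases it may hold less often.

With the geometries unchanged, a better level, ωB97M-V/def2-TZVP, gives this step a reaction energy of -53.6 kcal/mol.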